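Which atoms of these two molecules join in this step, and what stands around them?

Start with what the drawing shows at the reacting atoms: `FC(F)[C:3]#[N+:2][S-:1].C[C:5](c1ncco1)=[O:4]>>C[C@@:5]1(c2ncco2)[S:1][N:2]=[C:3](C(F)F)[O:4]1`. As drawn, from left to right, this step is a 1,3-dipolar cycloaddition of a nitrile sulfide to a carbonyl group.

In the nitrile sulfide, C3 carries a difluoromethyl group and is triple-bonded to N2; N2 bears a formal positive charge and S1, at the end of the chain, a formal negative one. The second molecule is a ketone: its carbonyl carbon C5 carries a methyl group and an oxazole ring, joined through the ring carbon that lies between the ring nitrogen and the ring oxygen, and O4 is the carbonyl oxygen. On the right stands a single molecule, a five-membered ring of S1, N2, C3, O4 and C5. Two bonds form: C3-O4 joins the nitrile carbon to the carbonyl oxygen, and S1-C5 joins the sulfur to the carbonyl carbon. No bond breaks as drawn. O4-C5 drops to a single bond, and C3-N2, a triple bond on the left, is a double bond on the right. The formal charges on N2 and S1 are gone from the product. C5 now holds four different groups, the methyl group, the oxazole ring, S1 and O4, and the product is drawn as one of its two mirror forms.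

The geometries come from B3LYP-D3(BJ)/def2-SVP and stay the same at both levels; each reaction energy is taken between the separate, relaxed molecules of the two sides; all energies are electronic energies in the gas phase. The reaction energy of this step is -27.1 kcal/mol at B3LYP/def2-SVP, -34.4 kcal/mol at B3LYP-D3(BJ)/def2-SVP, a shift of -7.3 kcal/mol. Over 63 counted steps of this class, shifts run from -9.4 kcal/mol to -5.6 kcal/mol in eight cases of ten, with a median of -7.3 kcal/mol; among those counted, this step lies inside that span. Given a further step of the class, its reaction energy at B3LYP/def2-SVP less 7.3 kcal/mol stands for the one at B3LYP-D3(BJ)/def2-SVP, usually to within 2.1 kcal/mol (how far the span above reaches from its median); such a margin covers the move from one level to the other and says nothing of the error left at the second. On this step -27.1 kcal/mol less 7.3 kcal/mol gives -34.4 kcal/mol, which is the value computed at B3LYP-D3(BJ)/def2-SVP to the tenth.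

How often such an estimate holds was counted on some computed cases of the class; for further cases it may hold less often.

B3LYP-D3(BJ)/def2-SVP puts this step's reaction energy too high: on the same geometries ωB97M-V/def2-TZVP gives -43.3 kcal/mol.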